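`c1ccc([N+:2](=[CH2:8])[O-:1])cc1.C/[CH:3]=[CH:9]\C(F)(F)F`

Both reactions use the same dipole, `c1ccc([N+:2](=[CH2:8])[O-:1])cc1`: a phenyl ring sits on N2, and O1 and the methylene end C8 are both bonded to that nitrogen. Both alkenes carry a methyl group on C3, and both calculations take the exo path. The drawn change is also shared, here with the first alkene: `c1ccc([N+:2](=[CH2:8])[O-:1])cc1.C/[CH:3]=[CH:9]\C(F)(F)F>>C[C@@H:3]1[CH2:8][N:2](c2ccccc2)[O:1][C@@H:9]1C(F)(F)F`. C8-C3 forms and O1-C9 forms. C8-N2 drops to a single bond, and C3-C9 drops to a single bond. The product `C[C@@H:3]1[CH2:8][N:2](c2ccccc2)[O:1][C@@H:9]1C(F)(F)F` carries a five-membered ring made of O1, N2, C8, C3 and C9.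

One thing is changed: the group on C9. The trifluoromethyl member starts from `C/[CH:3]=[CH:9]\C(F)(F)F`, and the cyanomethyl member starts from `C/[CH:3]=[CH:9]\CC#N`. C9 is an atom that gets a new bond, so the change sits directly on a reacting atom. In one alkene, three fluorines stand on the carbon attached to C9. In the other, a methylene group links C9 to the cyano group. C3, the neighbour of C9, keeps its methyl group in both.

That leaves a few things to ask. How high is the barrier with each group? What happens at the new bond on the changed carbon, and what happens at the new bond on its neighbour? Where does each step end?

For the energies, unless something else is named, barriers are counted from the separated molecules and given in electronic energy, in the gas phase, at ωB97M-V/def2-TZVP//B3LYP-D3(BJ)/def2-SVP. From the trifluoromethyl member to the cyanomethyl member the barrier in electronic energy above the separated molecules at ωB97M-V/def2-TZVP//B3LYP-D3(BJ)/def2-SVP in the gas phase goes down by 1.3 kcal/mol, from 8.6 kcal/mol to 7.3 kcal/mol.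

Now the two transition states. The new bond on the changed carbon is O1-C9, and the new bond on its neighbour C3 is C8-C3. The optimised structures have 2.15 Å for C8-C3 and 2.20 Å for O1-C9 at the transition state of the trifluoromethyl member, alongside 2.18 Å for C8-C3 and 2.20 Å for O1-C9 at the transition state of the cyanomethyl member.

The bond orders are of Wiberg's kind, in the IAO basis, at B3LYP-D3(BJ)/def2-SVP. How far have the two new bonds come, and how evenly do they change? The two members are about the same in the O1-C9 distance, the mean share of their change in bond order that the two forming bonds have made and the synchronicity, all at the transition state. And where on the path does the saddle point stand? The transition state is early in both members.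

Each step ends at a ring, with `C[C@@H]1CN(c2ccccc2)O[C@@H]1CC#N` as the product of the cyanomethyl member. Computed for the two ring closures, the reaction energy in electronic energy between the separate, relaxed molecules of the two sides at ωB97M-V/def2-TZVP//B3LYP-D3(BJ)/def2-SVP in the gas phase for the cyanomethyl member, -40.7 kcal/mol, is lower than that for the trifluoromethyl member, -38.4 kcal/mol.

A second pair of barriers comes from the method behind the geometries: the barrier in electronic energy above the separated molecules at B3LYP-D3(BJ)/def2-SVP in the gas phase for the trifluoromethyl member, 2.1 kcal/mol, and that for the cyanomethyl member, 1.6 kcal/mol, are about the same.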